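`C[S@@:1]([CH2:7][CH:2]=[CH2:8])=[N:9]S(=O)(=O)C1CC1`

A: Start at sulfur S1: it carries a methyl group, a three-carbon allyl chain attached through C7, and N9, and N9 in turn bears a cyclopropylsulfonyl group.

B: And the chain?

A: C7 is joined to C2, and C2 is doubly bonded to the end carbon C8. The whole step as drawn is `C[S@@:1]([CH2:7][CH:2]=[CH2:8])=[N:9]S(=O)(=O)C1CC1>>C[S:1][N:9](S(=O)(=O)C1CC1)[CH2:8][CH:2]=[CH2:7]`.

B: What does the right-hand side have that the left lacks?

A: There N9 holds three neighbours: S1, the sulfonyl sulfur and C8. S1 keeps only its methyl group and N9. C8-N9 forms and C7-S1 breaks; C8-C2 and S1-N9 drop to single bonds and C2-C7 rises to a double bond.

B: Give it a name.

A: The step drawn here, read from left to right, is a [2,3] rearrangement of an allyl sulfilimine to an N-allyl sulfenamide.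

B: What would one expect from these structures alone?

A: The forecaster reasoned that the carbon-sulfur bond was long and weak. It thought the barrier should stay below those of carbon-only relatives because sulfur could take up partial positive character. The forecaster expected an early transition state because the step should release energy. The forecaster reasoned that C7-S1 should loosen first and that N9 should reach C8 in response. The forecaster expected one transition state and no intermediate.

B: Now the calculation. On what terms do we read it?

A: Unless something else is named, an energy here is an electronic energy at B3LYP-D3(BJ)/def2-SVP in the gas phase and a barrier is counted from the minimum at the reactant end of the path. By bond order is meant the Wiberg bond order in the IAO basis.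

B: Where do C8-N9 and C7-S1 stand near the reactant end?

A: 2% of the way along the stretch of the path in which the bonds change, the electronic energy at B3LYP-D3(BJ)/def2-SVP in the gas phase lies 6.1 kcal/mol above the minimum at the reactant end of the path; C8-N9 measures 3.06 Å (bond order 0.03), C7-S1 measures 1.92 Å (0.77).

B: Where does the transition state lie?

A: The transition state is reached at 50% of the stretch of the path in which the bonds change.

B: How high is it?

A: The calculation gives a barrier that comes to 23.9 kcal/mol above the minimum at the reactant end of the path, in electronic energy at ωB97M-V/def2-TZVP//B3LYP-D3(BJ)/def2-SVP in the gas phase. Beside it stands a barrier that comes to 13.2 kcal/mol above the minimum at the reactant end of the path, in electronic energy at B3LYP-D3(BJ)/def2-SVP in the gas phase. The blind forecast of 22.0 kcal/mol for the barrier in electronic energy above the minimum at the reactant end of the path at B3LYP-D3(BJ)/def2-SVP in the gas phase was 8.8 kcal/mol too high.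

B: Do C7-S1 and C8-N9 change together or one after the other?

A: The blind forecast that C7-S1 would change before C8-N9 along the path holds: along the path C8-N9 lags behind C7-S1. C7-S1 has made half of its change by 49% of the stretch of the path in which the bonds change, while C8-N9 has made half of its change by 68% of that stretch.

B: By bond order, where does the transition state stand?

A: The blind forecast that the transition state would be early holds: the two forming and breaking bonds have made 39% of their change in bond order at the transition state, on average: by that measure (under 40% early, over 60% late) it is early; where it lies on the way, in per cent of the stretch, is another measure.

B: And the shape of the whole path?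

A: The blind forecast that the path would run in one stage holds: the path has a single stage.

B: Further on, where do C8-N9 and C7-S1 stand?

A: 76% of the way along the stretch of the path in which the bonds change, the electronic energy at B3LYP-D3(BJ)/def2-SVP in the gas phase lies 7.3 kcal/mol above the minimum at the reactant end of the path; C8-N9 measures 1.95 Å (bond order 0.60), C7-S1 measures 2.67 Å (0.16). From the point at 76% of that stretch the energy has 32.3 kcal/mol yet to fall to the minimum at the product end of the path. The step has a reaction energy that comes to -25.0 kcal/mol between the minima at the two ends of the path, in electronic energy at B3LYP-D3(BJ)/def2-SVP in the gas phase. The def2-SVP basis is too small for the bonds of oxidised sulfur. On the same geometries the more reliable ωB97M-V/def2-TZVP gives this step a reaction energy of -16.6 kcal/mol.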